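`CO[C:1]1=[N:8][C@H:9](c2c(F)c(F)c(F)c(F)c2F)[CH2:4]1`

The question is how the opening of a four-membered ring to an open-chain imine compares on the path to the Z-imine and on the path to the E-imine.

Both paths share their bond changes. The ring consists of C1, N8, C9 and C4. C1 carries the methoxy group and is double-bonded to N8, C9 carries the pentafluorophenyl group and a hydrogen, and C4 is a methylene carbon joining C9 to C1. The reactant on the Z-imine path is `CO[C:1]1=[N:8][C@H:9](c2c(F)c(F)c(F)c(F)c2F)[CH2:4]1`, that on the E-imine path is `CO[C:1]1=[N:8][C@@H:9](c2c(F)c(F)c(F)c(F)c2F)[CH2:4]1`, and the two are drawn as mirror images at C9, though either enantiomer can take either path. In each, C4-C9 breaks and the ring is gone. C4-C1 rises to a double bond, N8-C9 rises to a double bond, and C1-N8 drops to a single bond. The methoxy group stays on C1, beside a new methylene end, and the pentafluorophenyl group stays on C9.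

The paths therefore go by the name of the imine they reach. The Z-imine path is `CO[C:1]1=[N:8][C@H:9](c2c(F)c(F)c(F)c(F)c2F)[CH2:4]1>>CO[C:1](/[N:8]=[CH:9]\c1c(F)c(F)c(F)c(F)c1F)=[CH2:4]`, and the E-imine path is `CO[C:1]1=[N:8][C@@H:9](c2c(F)c(F)c(F)c(F)c2F)[CH2:4]1>>CO[C:1](/[N:8]=[CH:9]/c1c(F)c(F)c(F)c(F)c1F)=[CH2:4]`. Their products, `[CH2:4]=[C:1](/[N:8]=[CH:9]\c1c(F)c(F)c(F)c(F)c1F)OC` and `[CH2:4]=[C:1](/[N:8]=[CH:9]/c1c(F)c(F)c(F)c(F)c1F)OC`, have the same connectivity and differ in the arrangement about the N8-C9 double bond.

Three questions stay open. How long is C4-C9 at each transition state? How high is each barrier? And how do the two reaction energies compare?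

On the Z-imine path the saddle point shows a C4-C9 distance of 2.21 Å at the Z-imine transition state. On the E-imine path the optimised saddle point has a C4-C9 distance of 2.17 Å at the E-imine transition state. For the progress of the bond changes, bond orders are Wiberg bond orders in the IAO basis, at B3LYP-D3(BJ)/def2-SVP. In the calculation, the transition state is central in both paths.

The barriers come next. For these, barriers are counted from the reactant at its lowest located minimum; unless something else is named they are given in electronic energy, in the gas phase, at ωB97M-V/def2-TZVP//B3LYP-D3(BJ)/def2-SVP. Set side by side, going from the E-imine path to the Z-imine path raises the barrier in electronic energy above the reactant at its lowest located minimum at ωB97M-V/def2-TZVP//B3LYP-D3(BJ)/def2-SVP in the gas phase by 5.8 kcal/mol, from 37.3 kcal/mol to 43.1 kcal/mol. The E-imine path is favoured over the Z-imine path, of the paths computed.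

What sets the two transition states apart in the breaking bond? C4-C9 at the Z-imine transition state, 2.21 Å, is longer than that bond at the E-imine transition state, 2.17 Å.

Then the products: how does each open-chain imine stand against its ring? The reaction energy in electronic energy between the separate, relaxed molecules of the two sides at ωB97M-V/def2-TZVP//B3LYP-D3(BJ)/def2-SVP in the gas phase on the E-imine path, 4.9 kcal/mol, is lower than that on the Z-imine path, 8.9 kcal/mol.

One question remains: how does the gap between the barriers look at the level used for the geometries? The barrier in electronic energy above the reactant at its lowest located minimum at B3LYP-D3(BJ)/def2-SVP in the gas phase on the Z-imine path, 37.0 kcal/mol, is higher than that on the E-imine path, 31.9 kcal/mol.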